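What happens in the step `COC[C@H:8](C)[CH2:3][O:6][C:2](SC)=[S:7]>>COC[C:8](C)=[CH2:3].CS[C:2](=[O:6])[SH:7]`, how high is its barrier, and what margin goes with a further reaction of its class?

The bonds change in a ring of six atoms at the saddle point: C8, H8, S7, C2, O6 and C3. The step drawn here, read from left to right, is a Chugaev elimination.

The reactant, `COC[C@H:8](C)[CH2:3][O:6][C:2](=[S:7])SC`, is a neutral open-chain xanthate ester. Its central carbon C2 carries three groups: the sulfur S7, drawn with a double bond; the oxygen O6, drawn with a single bond; and a methylthio group. O6 links C2 to the methylene carbon C3. C3 is bonded to C8, a stereocentre that bears H8, a methyl group and a methoxymethyl group. So O6 stands on C3, and the hydrogen H8 stands on the neighbouring carbon. The methyl and methoxymethyl groups on C8 and the methylthio group on C2 are carried through the step, and no bond to any of them changes.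

One molecule on the left gives two on the right, and no atom bears a formal charge on either side. Two bonds break, H8-C8 and C3-O6, and one bond forms, H8-S7, so H8 ends on sulfur. C8-C3 rises to a double bond, which gives the alkene `[CH2:3]=[C:8](C)COC`: C3 is now a terminal methylene, and C8, no longer a stereocentre, bears the methyl and methoxymethyl groups. O6-C2 rises to a double bond and C2-S7 drops to a single bond, which gives `CS[C:2](=[O:6])[SH:7]`: C2 now bears the carbonyl oxygen O6, the thiol sulfur S7 with the former H8 on it, and the methylthio group.

B3LYP-D3(BJ)/def2-SVP for energies, geometries and harmonic frequencies alike, an ideal gas at 298.15 K and 1 atm; in this class one molecule passes through the saddle point, and barriers count from the reactant at its lowest located minimum. Added here are the changes in zero-point energy and thermal enthalpy and the entropy term, which is minus the temperature times the change in entropy. This reaction's barrier: 39.8 kcal/mol in electronic energy, 35.6 kcal/mol in free energy; the correction is -4.2 kcal/mol. 109 reactions of the class are counted: their median correction is -4.8 kcal/mol, and four of five run from -5.9 kcal/mol to -3.2 kcal/mol; here it lies inside that range. What to try on a further reaction of the class: take off 4.8 kcal/mol, allow a margin of 1.6 kcal/mol; at least four cases in five stayed inside that. 39.8 kcal/mol less 4.8 kcal/mol leaves 35.0 kcal/mol; computed: 35.6 kcal/mol; the gap, 0.6 kcal/mol, lies inside the margin.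

How often such an estimate holds was counted on some computed cases of the class; for further cases it may hold less often.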